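`CC(C)/[CH:3]=[S+:6]/[O-:4].C1CC([CH:7]=[CH2:5])C1>>CC(C)[C@@H:3]1[S:6][O:4][C@H:7](C2CCC2)[CH2:5]1`

`CC(C)/[CH:3]=[S+:6]/[O-:4].Fc1cccc([CH:7]=[CH2:5])c1>>CC(C)[C@@H:3]1[S:6][O:4][C@H:7](c2cccc(F)c2)[CH2:5]1`

Taken from left to right as drawn, the one reaction is a 1,3-dipolar cycloaddition of a sulfine (a thiocarbonyl oxide) to an alkene and so is the other.

Both reactions share one left-hand molecule, the sulfine `CC(C)/[CH:3]=[S+:6]/[O-:4]`: C3 carries an isopropyl group and a hydrogen and is double-bonded to S6, which bears the formal positive charge, and S6 is bound to O4, which bears the formal negative charge. The second molecule on the left is in each case an alkene with a terminal methylene carbon, C5, double-bonded to C7. In the cyclobutyl member this alkene is `[CH2:5]=[CH:7]C1CCC1`, in the 3-fluorophenyl member `[CH2:5]=[CH:7]c1cccc(F)c1`. The right-hand side holds one molecule in each case, `CC(C)[C@H:3]1[CH2:5][C@@H:7](C2CCC2)[O:4][S:6]1` for the cyclobutyl member and `CC(C)[C@H:3]1[CH2:5][C@@H:7](c2cccc(F)c2)[O:4][S:6]1` for the 3-fluorophenyl member, with no formal charges and with a ring of five atoms in the sequence C3, S6, O4, C7, C5. In both members two bonds form, C3-C5 and O4-C7. C3-S6 drops to a single bond, and C5-C7 drops to a single bond. The one group that is changed sits on C7, an atom whose bonds change, on the left-hand side and on the right-hand side alike. In the cyclobutyl member it is a saturated ring of four carbons, bound to C7 through one of them. In the 3-fluorophenyl member it is a phenyl ring bound to C7 through one carbon, and its fluorine sits on a ring carbon meta to that carbon, away from the atoms whose bonds change.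

What is compared throughout is the electronic reaction energy at B3LYP-D3(BJ)/def2-SVP; which member has the lower, that is the more negative, reaction energy is said only for differences above 1.0 kcal/mol; right-hand side less left-hand side, taken between the separate, relaxed molecules of the two sides: that is either member's reaction energy; reactants and products keep their gas-phase structures, and the solvent model is applied to these in a single-point calculation. For the reaction energy in the gas phase the calculation returns -47.9 kcal/mol for the cyclobutyl member and -43.3 kcal/mol for the 3-fluorophenyl member: the cyclobutyl member is lower in reaction energy by 4.6 kcal/mol. The cyclobutyl member has a reaction energy of -44.5 kcal/mol in a conductor-like polarizable continuum model of acetonitrile, the 3-fluorophenyl member one of -39.9 kcal/mol; the two differ by 4.6 kcal/mol, with the cyclobutyl member the lower. The 3-fluorophenyl member's reaction energy less the cyclobutyl member's equals the energy of an exchange on paper, in which the 3-fluorophenyl member's reaction runs forwards and the cyclobutyl member's backwards. The step from the gas phase to the conductor-like model of acetonitrile changes the reaction energy of the cyclobutyl member by +3.4 kcal/mol and that of the 3-fluorophenyl member by +3.4 kcal/mol: the difference stays at +4.6 kcal/mol, the same to the tenth. The count for this class covers 480 pairs built from 376 reactions: a pair's difference changes by a median of 0.6 kcal/mol, against 3.4 kcal/mol for a reaction energy alone, both as sizes; in eight pairs out of ten the change is 1.1 kcal/mol or less; ranking is possible in the gas phase for 374 pairs: in the conductor-like model of acetonitrile the ranking comes out the same in 338, opposite in none, too close to call in 36; that count includes this pair. If the pair is a new one of this class, take the difference in the conductor-like model of acetonitrile to be its value in the gas phase: within 1.1 kcal/mol of that value eight times out of ten; the ranking is kept in 338 of 374 ranked pairs; single reaction energies are shifted at least twice as much, 3.4 kcal/mol against 0.6 kcal/mol in the median; agreement between the two settings is counted; the accuracy of the continuum model is a separate matter. The rule holds exactly here: the difference is the same to the tenth at both settings; in the gas phase as in the conductor-like model of acetonitrile, the lower reaction energy belongs to the cyclobutyl member.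

How often such an estimate holds was counted on some computed cases of the class; for further cases it may hold less often.

Oxidised sulfur needs a larger basis than def2-SVP. On the same geometries the more reliable ωB97M-V/def2-TZVP gives gas-phase reaction energies of -39.0 kcal/mol for the cyclobutyl member and -36.0 kcal/mol for the 3-fluorophenyl member.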